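Which bonds have to be made and broken in `CC[C:1](=[CH2:4])[CH2:7][O:5][C:6](N(C)C)=[S:2]>>CC[C:1]([CH2:4][S:2][C:6](N(C)C)=[O:5])=[CH2:7]`, and what does the calculation say of this step?

S2-C4 has to be made and O5-C7 has to be broken. As drawn, from left to right, this step is a [3,3] rearrangement of an O-allylic thiono compound to the S-allylic thiolo compound, drawn as one step. The reactant, `[CH2:4]=[C:1](CC)[CH2:7][O:5][C:6](=[S:2])N(C)C`, is the thiono compound. In it, C6 carries a double bond to S2, a single bond to O5 and a dimethylamino group. O5 is joined to C7, a methylene carbon, and C7 is joined to C1. C1 bears an ethyl group and no hydrogen, and its double bond runs to C4, a methylene end. The chain of six atoms S2, C6, O5, C7, C1 and C4 holds every bond named here. The product, `[CH2:7]=[C:1](CC)[CH2:4][S:2][C:6](=[O:5])N(C)C`, is the thiolo compound, with sulfur on the allylic chain where the reactant has oxygen. Beside the new S2-C4 bond, C6-O5 rises to a double bond, which makes O5 the carbonyl oxygen, and S2-C6 drops to a single bond. At the far end of the chain, C7-C1 rises to a double bond and C1-C4 drops to a single bond, which leaves C7 as the methylene end of the product.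

The comparison is of electronic energies in the gas phase; reaction energies are differences between the reactant and the product, each at its lowest located minimum; both levels are run on one set of geometries, from B3LYP-D3(BJ)/def2-SVP. For this step the calculation gives a reaction energy of -12.0 kcal/mol at B3LYP-D3(BJ)/def2-SVP and of -13.4 kcal/mol at ωB97M-V/def2-TZVP, a shift of -1.4 kcal/mol. Over 344 counted steps of this class, the shift has its median at -1.3 kcal/mol; -1.9 kcal/mol to -0.8 kcal/mol holds eight of ten; this step, one of those counted, lies inside that span. With a further step of this class in hand, take 1.3 kcal/mol off its reaction energy at B3LYP-D3(BJ)/def2-SVP to estimate the one at ωB97M-V/def2-TZVP, give or take 0.6 kcal/mol, as far as that span reaches from the median; it is the shift's spread that the margin measures: how near either level comes to the true value is another matter. Worked on this step, -12.0 kcal/mol less 1.3 kcal/mol makes -13.3 kcal/mol; the value computed at ωB97M-V/def2-TZVP is -13.4 kcal/mol; the difference, 0.1 kcal/mol, is inside the margin.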